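The 2-furyl member: `C[C:9]#[N+:2][O-:7].O=C/[CH:6]=[CH:1]/c1ccco1>>C[C:9]1=[N:2][O:7][C@H:1](c2ccco2)[C@H:6]1C=O`. The trifluoromethyl member: `C[C:9]#[N+:2][O-:7].O=C/[CH:6]=[CH:1]/C(F)(F)F>>C[C:9]1=[N:2][O:7][C@H:1](C(F)(F)F)[C@H:6]1C=O`. Each of the two reactions drawn here, read from left to right, is a 1,3-dipolar cycloaddition of a nitrile oxide to an alkene.

The nitrile oxide is the same in both reactions: a methyl group on C9, a triple bond from C9 to N2, and O7 on N2, with a positive formal charge on N2 and a negative one on O7. The alkene partner also has a common frame, a double bond C6-C1 with a formyl group on C6. In the 2-furyl member and the trifluoromethyl member alike, the new bonds are C9-C6 and O7-C1. Two bonds form, and none of the drawn bonds breaks outright. C6-C1 drops to a single bond, C9-N2 drops to a double bond, and N2-O7 is drawn single on both sides. The one change between the reactions is the group on C1: a furan ring joined through the carbon next to its ring oxygen in the 2-furyl member, a carbon bearing three fluorines in the trifluoromethyl member. This group sits directly on an atom that gains a bond, and its neighbour C6 carries the formyl group. Each product is a five-membered ring of C9, N2, O7, C1 and C6, with a C9-N2 double bond, the methyl group on C9, the formyl group on C6 and the varied group on C1.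

Each structure is the one optimised in the gas phase, and the solvent model is laid on it by a single point; electronic energy and the level B3LYP-D3(BJ)/def2-SVP hold for every barrier here; the zero of both barriers is the separated molecules; a gap is called only where it is larger than 1.0 kcal/mol. In the gas phase one finds a barrier of 6.3 kcal/mol for the 2-furyl member and of 3.6 kcal/mol for the trifluoromethyl member, a gap of 2.7 kcal/mol with the trifluoromethyl member as the lower. The barriers in a conductor-like polarizable continuum model of toluene are 8.0 kcal/mol for the 2-furyl member and 5.0 kcal/mol for the trifluoromethyl member; between the two lies a gap of 3.0 kcal/mol, the trifluoromethyl member being the lower. The barriers move by +1.7 kcal/mol for the 2-furyl member and by +1.4 kcal/mol for the trifluoromethyl member between the gas phase and the conductor-like model of toluene: the gap (the trifluoromethyl member's barrier less the 2-furyl member's) goes from -2.7 kcal/mol to -3.0 kcal/mol and so moves by 0.3 kcal/mol. With 781 pairs of 884 reactions of this class counted, a barrier's move has a median size of 0.9 kcal/mol, a gap's move one of 0.2 kcal/mol, and eight of ten gaps move by no more than 0.4 kcal/mol; counted over the 445 pairs whose gap is called in the gas phase: the same order in the conductor-like model of toluene in 420, the other order in none, too close to call in 25; the count holds this pair too. For a further pair of this class, the gap in the conductor-like model of toluene is estimated as the gap in the gas phase, plus or minus 0.4 kcal/mol in eight cases of ten; a single barrier is another matter: its median move, 0.9 kcal/mol, is at least twice the gap's, 0.2 kcal/mol; the 0.4 kcal/mol comes from the spread of the gaps' moves and holds nothing of the error of the continuum model. The gap of this pair moves by 0.3 kcal/mol, which lies within the 0.4 kcal/mol of eight in ten; the pair's order holds: the trifluoromethyl member has the lower barrier in the gas phase and in the conductor-like model of toluene.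

How often such an estimate holds was counted on some computed cases of the class; for further cases it may hold less often.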